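`c1c[c:2]([Br:4])ccc1Cc1nnc(-c2ccc3c(c2)OCCO3)o1.[Cu:1]<-1(<-[n]2ccccc2-c2cccc[n]12)[N:3]1C(CCC1)=O`

Start with what stays put: the oxadiazole ring, the fused dioxane ring on its benzene ring, the methylene link between the oxadiazole and the bromoarene, and the lactam ring with its carbonyl next to N3 all come through this step with their bonds intact. Here is the step: `c1c[c:2]([Br:4])ccc1Cc1nnc(-c2ccc3c(c2)OCCO3)o1.[Cu:1]<-1(<-[n]2ccccc2-c2cccc[n]12)[N:3]1C(CCC1)=O>>[Cu:1]<-1([c:2]2ccc(Cc3oc(-c4ccc5c(OCCO5)c4)nn3)cc2)(<-[n]2c(cccc2)-c2cccc[n]12)([N:3]1CCCC1=O)[Br:4]`. The step is an oxidative addition of an aryl halide to a neutral copper complex. In the drawing Cu1-C2 and Cu1-Br4 form while C2-Br4 breaks. A neural network potential named OrbMol v2 provided both energies and geometries.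

Now read the copper. At the start Cu1 bears bipyridine and a deprotonated pyrrolidinone. N3 is the lactam nitrogen, and the bipyridine holds on through both of its ring nitrogens. At the start the two molecules make up a single complex, and the aryl halide is not yet bound to Cu1 at the start, and its approach is part of the climb. After the step, Cu1 holds the aryl carbon C2 and the bromine Br4 alongside the ligands it began with, and the methylene stays para to C2 on the benzene ring.

The drawing leaves a few things open. In which spin state does the complex sit? How far has C2-Br4 stretched at the top of the barrier, and how far along are Cu1-C2 and Cu1-Br4 by then? What does the climb cost, and where does the final form land relative to the start?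

Now the three points. C2-Br4 moves from 1.90 Å through 2.26 Å at the top of the barrier to 2.91 Å. Cu1-C2 is 2.04 Å at the top of the barrier and 1.90 Å in the final form, and Cu1-Br4 is 2.37 Å at the top of the barrier and 2.30 Å in the final form. At the top of the barrier the angle C2-Cu1-Br4 is 61°, in the final form 87°, and the angle N3-Cu1-C2 goes from 95° at the top of the barrier to 84° in the final form. At the top of the barrier Cu1-N3 is 1.96 Å, in the final form 1.89 Å.

On to the energies. OrbMol v2 was fitted to ωB97M-V/def2-TZVPD, and a small network taught at this level on similar steps corrected its electronic energies. The complex was taken as a singlet throughout. Energies are gas-phase electronic energy, measured from the starting form. The step takes a climb of 29.2 kcal/mol to the saddle point. The start is one located arrangement of the partners, in one conformer, which need not be the lowest. The second minimum sits 22.4 kcal/mol above the first. The final form sits behind a return barrier of 6.8 kcal/mol. Copper holds one nitrogen of the chelating ligand only loosely at the end of this step.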